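In the reaction `CC[CH:6]=[N+:9]=[N-:3].C[C:5]#[C:1]c1cccnc1>>CC[C@H:6]1[N:9]=[N:3][C:5](C)=[C:1]1c1cccnc1`, C6 of the diazo compound carries an ethyl group and one hydrogen and is bonded to N9, and N3 is the terminal nitrogen of the chain; in the alkyne, C5 carries a methyl group and C1 carries a pyridine ring through one of its ring carbons. As drawn, from left to right, this step is a 1,3-dipolar cycloaddition of a diazo compound to an alkyne. Two bonds form, C6-C1 and N3-C5, and the product is a five-membered ring made of C6, N9, N3, C5 and C1. C6-N9 drops to a single bond, and C1-C5, a triple bond on the left, is a double bond on the right. At the saddle point the reacting atoms form a ring of five atoms. The saddle point and the minima on both sides were optimised at B3LYP-D3(BJ)/def2-SVP, and each further level in this paragraph is a single point on those geometries. How high is the barrier of this step, what is its reaction energy, and how far does the barrier differ from level to level? Here the level is B3LYP-D3(BJ)/def2-SVP in the gas phase, energies are told in electronic energy and a barrier is measured from the separated molecules, save where something else is named. For this step the calculation finds a barrier of 12.0 kcal/mol in electronic energy above the separated molecules at B3LYP-D3(BJ)/def2-SVP in the gas phase. The same calculation has a reaction energy that comes to -55.8 kcal/mol in electronic energy between the separate, relaxed molecules of the two sides at B3LYP-D3(BJ)/def2-SVP in the gas phase. The first single point differs from the geometry's own level in the basis set alone. It yields a barrier of 14.2 kcal/mol in electronic energy above the separated molecules at B3LYP-D3(BJ)/def2-TZVP//B3LYP-D3(BJ)/def2-SVP in the gas phase. For the two sides of the reaction it yields a reaction energy that comes to -50.7 kcal/mol in electronic energy between the separate, relaxed molecules of the two sides at B3LYP-D3(BJ)/def2-TZVP//B3LYP-D3(BJ)/def2-SVP in the gas phase. Going from B3LYP-D3(BJ)/def2-SVP to B3LYP-D3(BJ)/def2-TZVP//B3LYP-D3(BJ)/def2-SVP, in electronic energy in the gas phase, raises the barrier, counted from the separated molecules, by 2.2 kcal/mol. Three single points remain, all with a second functional and each with its own basis set. The series opens with a barrier of 14.0 kcal/mol in electronic energy above the separated molecules at M06-2X/6-31G(d)//B3LYP-D3(BJ)/def2-SVP in the gas phase. Beside that barrier stands a reaction energy that comes to -61.1 kcal/mol in electronic energy between the separate, relaxed molecules of the two sides at M06-2X/6-31G(d)//B3LYP-D3(BJ)/def2-SVP in the gas phase. Going from B3LYP-D3(BJ)/def2-SVP to M06-2X/6-31G(d)//B3LYP-D3(BJ)/def2-SVP, in electronic energy in the gas phase, raises the barrier, counted from the separated molecules, by 2.0 kcal/mol. The series continues with a barrier of 14.8 kcal/mol in electronic energy above the separated molecules at M06-2X/6-311+G(d,p)//B3LYP-D3(BJ)/def2-SVP in the gas phase. Paired with it is a reaction energy that comes to -56.7 kcal/mol in electronic energy between the separate, relaxed molecules of the two sides at M06-2X/6-311+G(d,p)//B3LYP-D3(BJ)/def2-SVP in the gas phase. Going from B3LYP-D3(BJ)/def2-SVP to M06-2X/6-311+G(d,p)//B3LYP-D3(BJ)/def2-SVP, in electronic energy in the gas phase, raises the barrier, counted from the separated molecules, by 2.8 kcal/mol. The series closes with a barrier of 17.1 kcal/mol in electronic energy above the separated molecules at M06-2X/def2-TZVP//B3LYP-D3(BJ)/def2-SVP in the gas phase. Paired with that barrier is a reaction energy that comes to -53.4 kcal/mol in electronic energy between the separate, relaxed molecules of the two sides at M06-2X/def2-TZVP//B3LYP-D3(BJ)/def2-SVP in the gas phase. Going from B3LYP-D3(BJ)/def2-SVP to M06-2X/def2-TZVP//B3LYP-D3(BJ)/def2-SVP, in electronic energy in the gas phase, raises the barrier, counted from the separated molecules, by 5.1 kcal/mol.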